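`CC(C)[N:3]([C:4](C)=[O:9])[Si:2](C)(C)C>>CC(C)/[N:3]=[C:4](\C)[O:9][Si:2](C)(C)C`

`C[C:4](=[O:9])[N:3](C(F)F)[Si:2](C)(C)C>>C/[C:4]([O:9][Si:2](C)(C)C)=[N:3]\C(F)F`

The pair shown is made of two reactions of a single class: from left to right as drawn, a 1,3-shift of a silyl group from nitrogen to oxygen each time.

Both members carry an acetyl unit, with a methyl group on C4, and a trimethylsilyl group with its silicon atom Si2. On the left-hand side of the isopropyl member and of the difluoromethyl member stands a silylated acetamide: the silicon sits on the nitrogen N3, and the oxygen O9 is bonded to C4 alone. On the right-hand side stands a silyl imidate, with the silicon on O9 and N3 carrying one substituent. The right-hand side has a bond Si2-O9 that the left-hand side has not, and the Si2-N3 bond is gone. N3-C4 rises to a double bond, and C4-O9 drops to a single bond. The one group that is changed is the substituent on N3: isopropyl in the isopropyl member, difluoromethyl in the difluoromethyl member. It is bonded through its own carbon directly to N3, an atom whose bonds change, on both sides. On the left-hand side it shares N3 with Si2 and C4; on the right-hand side C4 is the only other partner of N3, and Si2 stands three bonds away from N3.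

One definition serves both members: right-hand side less left-hand side, taken between the reactant and the product, each at its lowest located minimum; the four reaction energies are electronic energies, computed for the gas phase; reactants and products keep the structures optimised at B3LYP-D3(BJ)/def2-SVP, at whichever level their energy is computed; lower means more negative or less positive, and a lower member is named only where the two differ by more than 1.0 kcal/mol.

The reaction energies at B3LYP/def2-SVP are -3.7 kcal/mol (the isopropyl member) and 1.4 kcal/mol (the difluoromethyl member): a difference of 5.1 kcal/mol, and the isopropyl member lies lower.

The isopropyl member's reaction energy at B3LYP-D3(BJ)/def2-SVP amounts to 0.2 kcal/mol, the difluoromethyl member's to 3.5 kcal/mol; the difference comes to 3.3 kcal/mol, and the lower value belongs to the isopropyl member.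

On paper, the difluoromethyl member's reaction forwards and the isopropyl member's backwards add up to an exchange, whose energy is the difluoromethyl member's reaction energy less the isopropyl member's.

The step from B3LYP/def2-SVP to B3LYP-D3(BJ)/def2-SVP changes the reaction energy of the isopropyl member by +3.9 kcal/mol and that of the difluoromethyl member by +2.1 kcal/mol; the difference reads +5.1 kcal/mol at B3LYP/def2-SVP and +3.3 kcal/mol at B3LYP-D3(BJ)/def2-SVP and so changes by 1.8 kcal/mol.

For this class the count runs over 244 pairs, which draw on 171 reactions: 0.2 kcal/mol is the median size of a difference's change, 1.9 kcal/mol that of a reaction energy's shift; in eight pairs out of ten the change is 0.5 kcal/mol or less; 115 pairs can be ranked at B3LYP/def2-SVP, and at B3LYP-D3(BJ)/def2-SVP the ranking is unchanged in 104, reversed in none and lost, as too close, in 11; this pair was itself counted.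

For a pair of the class that was not counted, no correction is applied: the difference at B3LYP/def2-SVP is taken over at B3LYP-D3(BJ)/def2-SVP, and eight times out of ten that misses by 0.5 kcal/mol or less; of the 115 ranked pairs the ranking survives in 104; one reaction energy alone shifts by 1.9 kcal/mol in the median, at least double the 0.2 kcal/mol of a difference; what is measured is the change of level, not the error of either level.

This pair: a change of 1.8 kcal/mol in the difference, outside the 0.5 kcal/mol that covers eight pairs in ten; and the isopropyl member keeps the lower reaction energy from B3LYP/def2-SVP to B3LYP-D3(BJ)/def2-SVP.

How often such an estimate holds was counted on some computed cases of the class; for further cases it may hold less often.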